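The forecaster thought first of a road for a hydrogen atom along a chain of seven carbon atoms.

What does the drawing show? The step, as drawn, is `C/[CH:4]=[CH:9]/[CH:5]=[CH:6]\[CH:2]=[CH:3]/[CH2:8]c1ccccc1>>C[CH2:4]\[CH:9]=[CH:5]/[CH:6]=[CH:2]\[CH:3]=[CH:8]/c1ccccc1`.

As drawn, from left to right, this step is a [1,7]-sigmatropic hydrogen shift.

Which bonds have to change? In the reactant, C8 stands at one end of the chain and carries H8 and the phenyl ring. C4 stands at the other end, with the methyl group on it and a double bond to C9. Between these two ends lie C3, C2, C6, C5 and C9. H8-C8 breaks and H8-C4 forms. C8-C3, C2-C6 and C5-C9 rise to double bonds. C3-C2, C6-C5 and C9-C4 drop to single bonds. The phenyl ring stays on C8, and the methyl group and C4 become an ethyl group on the chain.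

What should such a step cost? The forecaster pictured the chain coiling until C4 and C8 came close to each other. It reasoned that the coil would cost some energy and a good deal of freedom of motion. It expected the electronic reorganisation itself to be smooth. The forecaster reasoned that C8 would help, on the mistaken premise that a benzylic bond to hydrogen should be weaker than an allylic one; the two are about equally strong, though H8-C8 is weakened by being both. The phenyl ring should also spread any partial radical or anionic character on C8. The forecaster concluded that the cost of the coil and this help would together fix the barrier.

Where should the hydrogen stand at the top? The forecaster argued that the product side would be favoured by the conjugation of the phenyl ring with the whole chain. It expected H8 to sit slightly closer to C8 than to C4. It reasoned that the two lengths should differ only a little. The forecaster judged the transition state to be central, with bond making and bond breaking in balance.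

How high is the climb? The level is ωB97M-V/def2-TZVP//B3LYP-D3(BJ)/def2-SVP in the gas phase and the energies are given in free energy (harmonic, 1 M), unless something else is named; a barrier is counted from the reactant at its lowest located minimum. For the step as a whole, the calculation has a 1.8 kcal/mol reaction energy in free energy (harmonic, 1 M) between the separate, relaxed molecules of the two sides at ωB97M-V/def2-TZVP//B3LYP-D3(BJ)/def2-SVP in the gas phase. The climb itself comes out as a barrier in free energy (harmonic, 1 M) above the reactant at its lowest located minimum at ωB97M-V/def2-TZVP//B3LYP-D3(BJ)/def2-SVP in the gas phase that comes to 28.3 kcal/mol. The blind forecast of 25.0 kcal/mol for the barrier in free energy (harmonic, 1 M) above the reactant at its lowest located minimum at ωB97M-V/def2-TZVP//B3LYP-D3(BJ)/def2-SVP in the gas phase came out 3.3 kcal/mol too low.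

What kind of path is it? The path runs in one stage, and its top carries a single imaginary frequency of 1389i cm-1.

Where does the hydrogen stand? Start with the bond that breaks: the calculation has H8-C8 at 1.11 Å at the reactant end of the path. Next comes H8-C8 at 1.37 Å at the transition state. The forecast of 1.40 Å for H8-C8 came out 0.03 Å too long, which counts as a hit.

On the side of the bond that forms, the optimised structure has H8-C4 at 1.36 Å. The forecast of 1.50 Å for H8-C4 came out 0.14 Å too long. The path closes with H8-C4 at 1.11 Å at the product end of the path. Set side by side, H8-C4 at the transition state, 1.36 Å, and H8-C8, 1.37 Å, are about the same.

Do the three atoms of the shift change their charges? The charges are IAO charges and the bond orders are of Wiberg's kind, in the IAO basis, at B3LYP-D3(BJ)/def2-SVP. The hydrogen shows H8 with a charge of 0.14 e at the reactant end of the path and H8 with a charge of 0.15 e at the transition state. The carbon that gives it up shows C8 with a charge of -0.25 e at the reactant end of the path and C8 with a charge of -0.20 e at the transition state. The carbon that receives it shows C4 with a charge of -0.12 e at the reactant end of the path and C4 with a charge of -0.17 e at the transition state.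

What has the chain done by the top of the path? Along the chain stand a bond order of 1.29 for C8-C3, a bond order of 1.38 for C2-C6 and a bond order of 1.43 for C5-C9. Beside these come a bond order of 1.49 for C3-C2, a bond order of 1.44 for C6-C5 and a bond order of 1.34 for C9-C4. The two bonds to the moving hydrogen stand at a bond order of 0.45 for H8-C4 and a bond order of 0.44 for H8-C8.

How far have those two bonds come? H8-C4 has covered 48% of the way to its product bond order, and H8-C8 has covered 52% of the way to its product bond order. On average the two forming and breaking bonds stand at 50% of their change in bond order. In the motion across the top, H8-C4 makes up 50% of the stretching of the two forming and breaking bonds in the imaginary mode, and H8-C8 makes up 50% of the stretching of the two forming and breaking bonds in the imaginary mode. The calculation also yields a synchronicity of 0.96 at the transition state. At the transition state, H8-C8 and H8-C4 are about equally far along. The blind forecast that the transition state would be central holds: the transition state is central.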